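Which bonds have to be made and broken between the labelled atoms of `O=[C:8]=[C:9](Oc1ccccc1)/[CH:7]=[CH:5]\[CH:4]=[CH2:1]>>O=[C:8]1[CH2:1][CH:4]=[CH:5][CH:7]=[C:9]1Oc1ccccc1`? As drawn, from left to right, this step is a six-electron ring closure of a dienylketene to a cyclohexa-2,4-dienone. The reactant is an open chain of six carbons, C8, C9, C7, C5, C4 and C1, with the ketene at one end and a methylene end at the other, and the C7-C5 double bond is drawn with C9 and C4 on the same side. C8 is double-bonded to the ketene oxygen and to C9 and carries no hydrogen; C9 bears a phenoxy group, and C1 bears two hydrogens. C8-C1 forms, and no bond breaks outright. C8-C9 drops to a single bond, C9-C7 rises to a double bond, C7-C5 drops to a single bond, C5-C4 rises to a double bond, and C4-C1 drops to a single bond. The new bond closes a six-membered carbon ring in `O=[C:8]1[CH2:1][CH:4]=[CH:5][CH:7]=[C:9]1Oc1ccccc1`: C8 is now a ring ketone carbon, C1 a ring methylene joined to it, and C9 a ring alkene carbon bearing the phenoxy group. Electronic energies in the gas phase, barriers from the reactant at its lowest located minimum; both levels on geometries from B3LYP-D3(BJ)/def2-SVP. -0.6 kcal/mol: by so much this step's barrier moves from M06-2X/def2-TZVP, 8.7 kcal/mol, to ωB97M-V/def2-TZVP, 8.1 kcal/mol. The class's own record, 115 steps computed alike: a median move of -0.7 kcal/mol, eight of ten from -1.1 kcal/mol to -0.4 kcal/mol: this step lies inside that span. A next step of this class computed alike: its barrier at M06-2X/def2-TZVP plus the class's median, give or take 0.4 kcal/mol, is what to expect at ωB97M-V/def2-TZVP: it held in eight of ten or more of these steps. Left as it stands, this step's 8.7 kcal/mol at M06-2X/def2-TZVP lies 0.6 kcal/mol from its barrier at ωB97M-V/def2-TZVP; the class's median added gives a sum of 8.0 kcal/mol, 0.1 kcal/mol away: within the allowance. This step belongs to the 115 steps counted.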